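The step as drawn is `O=C[C@H:6]1[CH2:4][CH:1]=[N:7]1>>O=C/[CH:6]=[N:7]\[CH:1]=[CH2:4]`. On the left stands a four-membered ring of three carbons and one nitrogen, and it carries a single substituent, an aldehyde group. That group sits on C6, the ring carbon bonded to N7. C6 also bears one hydrogen and is the stereocentre of the drawing. Beside C6 in the ring lies C4, a bare methylene with two hydrogens. C4 is bonded to C1, which bears one hydrogen and no substituent. C1 is joined to N7 by the one double bond in the ring. Going round, then, the ring runs C6, C4, C1, N7 and back to C6.

Now the right-hand side. The ring is gone and an open chain stands in its place. At one end is the methylene, C4, still with its two hydrogens. Then come C1, N7 and C6, each with the hydrogens it had, and the aldehyde group is still on C6. No hydrogen has moved and no atom has come or gone, so the two structures are isomers. The aldehyde group looks the same on both sides of the arrow.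

Comparing the two drawings shows what must change. The ring bond across from the double bond, C4-C6, breaks. It is the one bond in the drawing that goes, and no bond appears between atoms that were apart. The stereocentre at C6 is gone on the right, and the nitrogen now stands between a double bond to C6 and a single bond to C1. Along the chain, three double bonds alternate with single bonds, counting the one in the aldehyde group.

How high is the saddle point between these two structures?

No structure was relaxed in a solvent: each number there rests on single points at the gas-phase geometries and is set against the gas phase; energies are electronic, at B3LYP-D3(BJ)/def2-SVP, the barrier counted from the minimum at the reactant end of the path; 0.5 kcal/mol or less counts as about the same. The calculation gives this ring opening a barrier of 25.3 kcal/mol in the gas phase. For acetonitrile, the conductor-like model lowers the barrier by 0.2 kcal/mol; SMD raises it by 0.8 kcal/mol: the first counts as about the same as in the gas phase. For toluene, the conductor-like model lowers the barrier by 0.1 kcal/mol; SMD raises it by 0.7 kcal/mol: the first counts as about the same as in the gas phase. In the conductor-like model the barrier comes out about the same in acetonitrile and in toluene: 0.1 kcal/mol apart. By charge is meant the IAO charge. The labelled atoms are the four ring atoms as drawn, C1, C4, C6 and N7: C4-C6 breaks, C4-C1 rises to a double bond, N7-C6 rises to a double bond, and C1-N7 drops to a single bond. At the transition state the labelled atoms bear about as much charge, signs aside, as at the reactant end of the path. Of every 100 steps computed alike whose labelled atoms bear about as much charge, signs aside, at the transition state, acetonitrile in the conductor-like model lowers the barrier in 48, leaves it about the same in 35 and raises it in 17: this step is one of the 35 with about the same barrier; in SMD acetonitrile raises this step's barrier.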